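What do the two molecules of this step look like, and which atoms end up joined to which?

Start with the groups at the reacting atoms, in the drawing `COc1ccc([N:4]=[N+:6]=[N-:1])cc1.C[C:8]1=[CH:7]C1>>COc1ccc([N:4]2[N:6]=[N:1][C@:8]3(C)C[C@H:7]23)cc1`. As drawn, from left to right, this step is a 1,3-dipolar cycloaddition of an azide to an alkene.

On the left, N4 of the azide carries an aryl ring, a benzene ring with a methoxy group para to that nitrogen. N4 is doubly bonded to N6, which bears a formal positive charge. N6 is doubly bonded to N1, the open end of the chain, which bears a formal negative charge. The alkene `C[C:8]1=[CH:7]C1` is a ring of three carbons. Its double bond joins C8 and C7. C8 carries a methyl group, C7 carries one hydrogen, and the third ring carbon is a methylene group bonded to both.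

On the right stands one molecule, `COc1ccc([N:4]2[N:6]=[N:1][C@:8]3(C)C[C@H:7]23)cc1`, and it bears no formal charges. Two bonds form: N4-C7 and N1-C8. No bond breaks outright. N4-N6 drops to a single bond, and C7-C8 drops to a single bond. The new ring has five members, N4, N6, N1, C8 and C7, and it shares the C7-C8 bond with the ring of three carbons. N4 now holds the aryl ring through a single bond, and N1 has a double bond to N6. C8 bears the methyl group and no hydrogen, while C7 bears its one hydrogen. Both C7 and C8 are drawn with a defined configuration.

Each reaction energy is taken between the separate, relaxed molecules of the two sides; one set of geometries, optimised at B3LYP-D3(BJ)/def2-SVP, serves both levels; the comparison is of electronic energies in the gas phase. This step's reaction energy is -45.4 kcal/mol at B3LYP/def2-SVP and -52.0 kcal/mol at B3LYP-D3(BJ)/def2-SVP: a shift of -6.6 kcal/mol. Within the class, over 636 counted steps, the median shift is -7.5 kcal/mol and eight of ten fall between -9.2 kcal/mol and -6.0 kcal/mol; this step is among those counted and lies inside that span. Given a further step of the class, its reaction energy at B3LYP/def2-SVP less 7.5 kcal/mol stands for the one at B3LYP-D3(BJ)/def2-SVP, usually to within 1.7 kcal/mol (how far the span above reaches from its median); the margin is on the shift between the two levels alone, not on how accurate either level is. For this step the rule yields -45.4 kcal/mol less 7.5 kcal/mol, that is -52.9 kcal/mol; at B3LYP-D3(BJ)/def2-SVP the calculation gives -52.0 kcal/mol, a gap of 0.9 kcal/mol, inside the margin.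

How often such an estimate holds was counted on some computed cases of the class; for further cases it may hold less often.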